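`c1cc[c:9]([O:4]/[CH:6]=[N:1]/c2ccoc2)cc1>>c1cc[c:9]([N:1](c2ccoc2)[CH:6]=[O:4])cc1`

`Fc1ccccc1/[N:1]=[CH:6]/[O:4][c:9]1ccccc1>>Fc1ccccc1[N:1]([CH:6]=[O:4])[c:9]1ccccc1`

Read from left to right, both reactions drawn here are of one class: each is a Chapman rearrangement.

Swap the group on N1 and you have gone from one structure to the other: the 3-furyl member carries a furan ring there, the 2-fluorophenyl member a benzene ring with one fluorine on it. The rest of the two starting molecules is identical. Each is an imidate built around C6, a carbon with one hydrogen on it, double-bonded to N1 and single-bonded to O4. O4 carries a plain phenyl ring, attached through its ring carbon C9. In both reactions that phenyl ring changes hands from oxygen to nitrogen: the new bond C9-N1 forms and C9-O4 breaks. In the same step, O4-C6 rises to a double bond and C6-N1 drops to a single bond. The changed group sits directly on N1, an atom that gains a bond in the reaction. In the 3-furyl member, N1 is joined to a carbon of the five-membered ring, and one further carbon lies between that ring carbon and the ring oxygen. In the 2-fluorophenyl member, N1 is joined to a carbon of the six-membered ring, and the fluorine stands on the ring carbon right next to it. The products are formamides: C6 keeps its hydrogen and is now a carbonyl carbon bonded to O4, and N1 carries three groups, namely C6, the phenyl ring and the changed group.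

The geometries come from B3LYP-D3(BJ)/def2-SVP for both kinds of energy, the harmonic frequencies from the same level; at 1.0 kcal/mol or less a gap counts as too close to call; the zero of both barriers is the reactant at its lowest located minimum; every barrier below is computed at B3LYP-D3(BJ)/def2-SVP in the gas phase; for the free energies every molecule counts as an ideal gas at 1 atm and 298.15 K.

For the 3-furyl member the barrier in electronic energy is 45.4 kcal/mol, for the 2-fluorophenyl member it is 43.1 kcal/mol: the 2-fluorophenyl member has the lower barrier, by 2.3 kcal/mol.

In free energy the barrier is 43.4 kcal/mol for the 3-furyl member and 42.6 kcal/mol for the 2-fluorophenyl member: the two lie 0.8 kcal/mol apart, too close to call.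

The 3-furyl member's barrier moves by -2.0 kcal/mol from electronic energy to free energy, the 2-fluorophenyl member's by -0.5 kcal/mol: the gap (the 2-fluorophenyl member's barrier less the 3-furyl member's) goes from -2.3 kcal/mol to -0.8 kcal/mol and so moves by 1.5 kcal/mol.

Taking the counted pairs of the class together, 178 pairs of 132 reactions, a barrier's move has a median size of 1.0 kcal/mol, a gap's move one of 0.5 kcal/mol, and eight of ten gaps move by no more than 0.9 kcal/mol; the order that is called in electronic energy, in 99 pairs, stands in free energy in 79, is turned round in none and is too close to call in 20; the count takes in this pair too.

With a further pair of the class in view, the gap in free energy is usually found within 0.9 kcal/mol of the gap in electronic energy; a barrier by itself moves by 1.0 kcal/mol in the median, at least twice as far as a gap (0.5 kcal/mol); what is counted is what the change of the kind of energy does to a pair's gap, not the error of the harmonic treatment.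

The gap of this pair moves by 1.5 kcal/mol, which lies beyond the 0.9 kcal/mol that covers eight cases of ten; the 2-fluorophenyl member has the lower barrier in electronic energy; in free energy the two are too close to call.

How often such an estimate holds was counted on some computed cases of the class; for further cases it may hold less often.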